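`[H]/N=[C:6](N)\[CH:4]=[N:9]\[H]`

How far, and which way, does the barrier of this step differ between two kinds of calculation on one set of geometries, and what allowance does that leave for a next step of its class?

An imino group and an amino group sit on C6, and next to it stands C4, which bears one hydrogen and a double bond to N9: `[H]/N=[C:6](N)\[CH:4]=[N:9]\[H]>>[H]/N=[C:6](N)\[NH+:9]=[C-:4]\[H]`. What changes in this step is this: a carbon-nitrogen bond forms and a carbon-carbon bond breaks; the class of this step holds steps that start from one molecule, taken from two public data sets and computed anew, that share one pattern of such changes with it. Membership goes by the changing bonds and by which of them share an atom, not by what else the molecule bears; the largest member has 10 non-hydrogen atoms.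

The reactant is one open-chain molecule of two carbons and three nitrogens, neutral as drawn. N9 bears one hydrogen and stands two bonds from C6, with C4 between them. C6 is the atom that the two changing bonds share: C6-C4, the one bond between the carbons, breaks, and C6-N9 forms in the same step. C4 and N9, the old and the new partner of C6, are bonded to each other on both sides of the arrow. The product is an isomer of the reactant whose heavy-atom chain now runs from C6 through N9 to C4. N9 there bears C6, C4 and its hydrogen, with a formal positive charge, and C4 bears N9 and its hydrogen, with a formal negative charge.

Gas phase, electronic energies, barriers from the minimum at the reactant end of the path; the geometries come from B3LYP-D3(BJ)/def2-SVP. Between B3LYP/def2-SVP and B3LYP-D3(BJ)/def2-SVP this step's barrier moves by +0.1 kcal/mol: from 83.0 kcal/mol to 83.1 kcal/mol. That move has a median of -0.3 kcal/mol in its class (297 steps computed alike) and runs from -1.0 kcal/mol to +0.4 kcal/mol in eight of ten: this step lies inside that span. In the median the class hardly moves, by -0.3 kcal/mol: what matters is the allowance; the barrier at B3LYP-D3(BJ)/def2-SVP of a next step computed alike is estimated by its barrier at B3LYP/def2-SVP with the class's median added, give or take 0.7 kcal/mol: of the steps counted, eight of ten or more bear that out. This step's own barriers, 83.0 kcal/mol at B3LYP/def2-SVP and 83.1 kcal/mol at B3LYP-D3(BJ)/def2-SVP, differ by 0.1 kcal/mol; once the median is added the distance is 0.4 kcal/mol (the sum: 82.7 kcal/mol): within the allowance; on this step the median added makes the miss larger, not smaller. This step is itself among the 297 steps counted.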